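On seeing the structures, the forecaster thought of an internal redox in which one end of the chain reduces the other. The starting molecule is `[H]/N=C/CC(C)C(N)N` and the product is `[H]/N=C(\N)C(C)CCN`; with labels, the step reads `[H]/[N:8]=[CH:5]/CC(C)[CH:9](N)[NH2:4]>>[H]/[N:4]=[C:9](\N)C(C)C[CH2:5][NH2:8]`.

What has to change can be read from the drawing. C9 carries two amino groups and the hydrogen H9. C5 is the imine carbon and N8 its nitrogen. C9-H9 breaks and C5-H9 forms, so H9 travels from carbon to carbon. N4-H4 breaks and N8-H4 forms, so H4 travels from nitrogen to nitrogen. C9-N4 rises to a double bond and C5-N8 drops to a single bond.

How was the barrier approached? The forecaster reasoned that H9 would leave as a hydride-like particle and H4 as a proton. It reasoned that the lone pairs of the two amino groups should push density onto C9 and should make H9 easy to release. The positive character arising at C9 was expected to be taken up by N4 as it sheds H4. The density arriving at C5 was expected to be fixed by the proton coming to N8. The forecaster thought that the chain would pin both transfers and that the two could proceed in one event. Even so, the forecaster argued that a hydride shift between neutral carbons without a surrounding medium should be costly.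

What of the geometry? The forecaster pictured H9 about midway between its two carbons, with C9-H9 expected to be stretched accordingly. The proton transfer was expected to trail somewhat, so that the N8-H4 contact should still be long. The forecaster judged that the energy release would be limited and that the geometry would be balanced, and it concluded that the transition state should be central.

Now the calculation, beginning with the geometry. At the saddle point the reacting atoms form a ring of six atoms. The departing hydrogen starts with C9-H9 at 1.11 Å at the reactant end of the path, and the optimised saddle point has C9-H9 at 1.55 Å at the transition state. The forecast of 1.40 Å for C9-H9 came out 0.15 Å too short, which counts as a hit. On its other side the same hydrogen shows C5-H9 at 1.33 Å.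

Where does the proton stand? The computed structure has N4-H4 at 1.12 Å and N8-H4 at 1.56 Å. For this second distance, the forecast of 1.30 Å for N8-H4 came out 0.26 Å too short.

How high is the climb? One convention applies: what follows is electronic energy at ωB97M-V/def2-TZVP on geometries from B3LYP-D3(BJ)/def2-SVP in the gas phase wherever nothing else is named, with each barrier counted from the minimum at the reactant end of the path. The saddle point lies at a barrier in electronic energy above the minimum at the reactant end of the path at ωB97M-V/def2-TZVP//B3LYP-D3(BJ)/def2-SVP in the gas phase that comes to 48.0 kcal/mol. The blind forecast of 33.0 kcal/mol for the barrier in electronic energy above the minimum at the reactant end of the path at ωB97M-V/def2-TZVP//B3LYP-D3(BJ)/def2-SVP in the gas phase came out 15.0 kcal/mol too low. The whole step comes with a -9.8 kcal/mol reaction energy in electronic energy between the minima at the two ends of the path at ωB97M-V/def2-TZVP//B3LYP-D3(BJ)/def2-SVP in the gas phase.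

How far have the bonds come at that point? A note on the measures: bond orders are Wiberg bond orders in the IAO basis and charges are IAO charges, at B3LYP-D3(BJ)/def2-SVP. For the carbon-bound hydrogen, C9-H9 stands at 64% of its change in bond order at the transition state, and C5-H9 stands at 59% of its change in bond order. For the nitrogen-bound hydrogen, N4-H4 stands at 26% of its change in bond order, and N8-H4 stands at 25% of its change in bond order. Over the set, the four forming and breaking bonds have made 44% of their change in bond order on average. As to the position of the saddle point on the path, the blind forecast that the transition state would be central holds: the transition state is central.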